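`F[C:7]F.CO[C:2]1=[CH:4]CCCC1=O`

Start with what you can see in both reactions. The partner is `F[C]F` both times, and the other molecule is a six-membered carbon ring with a ketone at one corner and, right beside it, a double bond from C2 to C4. Here is the methoxy case as drawn: `F[C:7]F.CO[C:2]1=[CH:4]CCCC1=O>>CO[C@:2]12C(=O)CCC[C@H:4]1[C:7]2(F)F`. C7 has to bond to both ends of that double bond: C7-C2 forms, C7-C4 forms, and C2-C4 drops to a single bond. The product `CO[C@]12C(=O)CCC[C@H]1C2(F)F` carries a three-membered ring fused to the six-membered one.

What changes, then? One group on C2: methoxy in `COC1=CCCCC1=O`, methyl in `CC1=CCCCC1=O`. That group sits directly on an atom that gains a bond. You now have two open questions. What does the swap do to the barrier? And how far has each new bond come at the transition state?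

Here the level is ωB97M-V/def2-TZVP//B3LYP-D3(BJ)/def2-SVP in the gas phase, energies are told in electronic energy and a barrier is measured from the separated molecules, save where something else is named. In the calculation, from the methoxy member to the methyl member the barrier in electronic energy above the separated molecules at ωB97M-V/def2-TZVP//B3LYP-D3(BJ)/def2-SVP in the gas phase goes up by 1.4 kcal/mol, from 8.0 kcal/mol to 9.4 kcal/mol.

Now look at each transition state. The bond orders are of Wiberg's kind, in the IAO basis, at B3LYP-D3(BJ)/def2-SVP. The group stands on C2. The next bond to ask about is C7-C2. How long is it? C7-C2 at the transition state of the methyl member, 2.52 Å, is shorter than that bond at the transition state of the methoxy member, 2.57 Å. And how far has it come? The share of its change in bond order that C7-C2 has made at the transition state of the methoxy member, 22%, is smaller than that at the transition state of the methyl member, 30%.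

Then take C7-C4, at the other end of the double bond. Check its length: C7-C4 at the transition state of the methoxy member, 2.02 Å, is longer than that bond at the transition state of the methyl member, 1.98 Å. What about its progress? The share of its change in bond order that C7-C4 has made at the transition state of the methoxy member, 41%, and that at the transition state of the methyl member, 45%, are about the same.

Now set the two bonds within each transition state against each other. C7-C4 at the transition state of the methoxy member, 2.02 Å, is shorter than C7-C2, 2.57 Å, and C7-C4 is further along than C7-C2 at the transition state of the methoxy member. Turn to the methyl member: C7-C2 at the transition state of the methyl member, 2.52 Å, is longer than C7-C4, 1.98 Å. Where on the path do these saddle points sit? The transition state is early in both members.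

Where does the step end? The reaction energy in electronic energy between the separate, relaxed molecules of the two sides at ωB97M-V/def2-TZVP//B3LYP-D3(BJ)/def2-SVP in the gas phase for the methyl member, -45.3 kcal/mol, is lower than that for the methoxy member, -41.7 kcal/mol.

Finally, take the method that supplied the geometries: the barrier in electronic energy above the separated molecules at B3LYP-D3(BJ)/def2-SVP in the gas phase for the methoxy member, -1.1 kcal/mol, is lower than that for the methyl member, 0.9 kcal/mol.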